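In the ring of four reacting atoms at the saddle point of the step `C=[CH:1][O:3][C:4](C)=O>>C[CH:4]=O.C=[C:1]=[O:3]`, which bonds change, and how far is the barrier of the step corrected? A carbon-hydrogen bond forms, a carbon-hydrogen bond breaks, a carbon-oxygen bond breaks and a carbon-oxygen single bond becomes a double bond: this pattern the step shares with the other members of its class, steps that start from one molecule, all from two public data sets, all recomputed at one level. The class takes in which changing bonds share an atom and leaves out all else in a structure; in size the members go up to 9 non-hydrogen atoms.

The reactant is vinyl acetate, an ester. C1 carries H1 and O3 and is double-bonded to a methylene end. O3 joins C1 to C4, the carbonyl carbon of the acetyl group, and C4 also bears a methyl group. The ring at the saddle point consists of C1, H1, C4 and O3: C1-H1, C4-O3 and C1-O3 are bonds of the reactant, and C4-H1 is the new side. C1-H1 breaks, C4-O3 breaks, and C1-O3 rises to a double bond. One molecule gives two: in acetaldehyde, C4 bears the former H1, the methyl group and the carbonyl oxygen; in ketene, C1 bears no hydrogen and has double bonds to O3 and to the methylene carbon.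

Both barriers count from the minimum at the reactant end of the path, at B3LYP-D3(BJ)/def2-SVP in the gas phase, with geometries and harmonic frequencies of that level; in this class one molecule passes through the saddle point. The energy that vibrations keep at absolute zero, the zero-point energy, differs between starting point and saddle point: that difference is added to the electronic barrier. This step's barrier: 73.1 kcal/mol in electronic energy, 69.2 kcal/mol with zero-point energy; the correction is -3.9 kcal/mol. Among 63 steps of this class the correction runs from -5.5 kcal/mol to -3.4 kcal/mol in four cases of five, with -4.3 kcal/mol as its median; the step told here lies inside that range. The rule to carry over: electronic barrier less 4.3 kcal/mol gives the barrier with zero-point energy, within 1.2 kcal/mol for at least four in five counted steps. Here: 73.1 kcal/mol less 4.3 kcal/mol leaves 68.8 kcal/mol, against 69.2 kcal/mol computed: 0.4 kcal/mol apart, inside the margin.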